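Start with what the drawings show, before asking for any number. The chloro member is `Cl/[CH:2]=[CH:5]\[CH:9]=[CH2:6].FC(F)[CH:4]=[O:8]>>FC(F)[C@@H:4]1[CH2:6][CH:9]=[CH:5][C@@H:2](Cl)[O:8]1` and the acetoxy member is `CC(=O)O/[CH:2]=[CH:5]\[CH:9]=[CH2:6].FC(F)[CH:4]=[O:8]>>CC(=O)O[C@@H:2]1[CH:5]=[CH:9][CH2:6][C@@H:4](C(F)F)[O:8]1`. In both, the aldehyde carries a difluoromethyl group on C4 and the diene has a bare methylene end at C6. The one thing that varies is the group on C2: a chlorine atom in one member, an acetoxy group bound through its oxygen in the other. That group stands directly on a reacting atom: C2 gains a bond to O8. Two bonds form, C6-C4 and C2-O8, so a ring of six atoms closes through O8, C2, C5, C9, C6 and C4. Along the way C9-C5 rises to a double bond, while C6-C9, C5-C2 and C4-O8 each drop to a single bond.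

What might such a group do to the barrier? The forecaster reasoned that the fluorinated aldehyde would be strongly electron-poor. It reasoned that the diene would have to serve as the electron-rich partner. The forecaster expected the acetoxy oxygen to push electron density into the diene through a lone pair. The forecaster judged chlorine to be a weaker donor through poorer overlap and strong inductive withdrawal. The forecaster expected the acetoxy member to have the lower barrier; it also guessed the size of the gap between the two.

Unless the sentence names something else, read every energy as electronic energy at ωB97M-V/def2-TZVP on geometries from B3LYP-D3(BJ)/def2-SVP in the gas phase and every barrier as measured from the separated molecules. The blind forecast that the acetoxy member would have the lower barrier holds: the barrier in electronic energy above the separated molecules at ωB97M-V/def2-TZVP//B3LYP-D3(BJ)/def2-SVP in the gas phase for the chloro member, 24.8 kcal/mol, is higher than that for the acetoxy member, 19.1 kcal/mol. On the size of the difference, the blind forecast of 2.5 kcal/mol for the gap by which the acetoxy member would lie below the other, both barriers taken in electronic energy above the separated molecules at ωB97M-V/def2-TZVP//B3LYP-D3(BJ)/def2-SVP in the gas phase, came out 3.2 kcal/mol too small. Stated from one member to the other, the barrier in electronic energy above the separated molecules at ωB97M-V/def2-TZVP//B3LYP-D3(BJ)/def2-SVP in the gas phase of the acetoxy member lies 5.7 kcal/mol below that of the chloro member.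

A barrier leaves open what happens at the reacting atoms. What has to be known there is how each new bond stands and what charge its atoms carry. The charges are IAO charges and the bond orders are of Wiberg's kind, in the IAO basis, at B3LYP-D3(BJ)/def2-SVP. The group sits on C2, and the bond to ask about is C2-O8. How does it stand beside the other new bond in each member? At the transition state of the chloro member, C6-C4 is further along than C2-O8, and at the transition state of the acetoxy member, C6-C4 is further along than C2-O8. What charge does C2 itself carry? The charge on C2 at the transition state of the chloro member, -0.01 e, is more negative than that at the transition state of the acetoxy member, 0.19 e. And O8, the other end of that bond? The charge on O8 at the transition state of the acetoxy member, -0.48 e, is more negative than that at the transition state of the chloro member, -0.44 e.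

That leaves C6-C4, at the far end of the diene, and the progress of both new bonds. The two members are about the same in the share of its change in bond order that C6-C4 has made, the share of its change in bond order that C2-O8 has made, the charge on C6 and the charge on C4, all at the transition state. How far along the path does the saddle point lie? The transition state is early in both members. Where does the step end? The reaction energy in electronic energy between the separate, relaxed molecules of the two sides at ωB97M-V/def2-TZVP//B3LYP-D3(BJ)/def2-SVP in the gas phase for the chloro member, -38.2 kcal/mol, and that for the acetoxy member, -39.1 kcal/mol, are about the same. One check remains: how far does the difference hang on the method? The barrier in electronic energy above the separated molecules at B3LYP-D3(BJ)/def2-SVP in the gas phase for the acetoxy member, 12.4 kcal/mol, is lower than that for the chloro member, 17.9 kcal/mol.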